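Which bonds have to be made and broken in `[CH:7]#[N+:3][NH-:6].CC(C)[C:1](C)=[CH2:2]>>CC(C)[C@:1]1(C)[CH:7]=[N:3][NH:6][CH2:2]1`? Two bonds form, C7-C1 and N6-C2, and none breaks as drawn. Two others change their drawn order in the same step: C7-N3 is a triple bond on the left and a double bond on the right, and C1-C2 drops to a single bond. N3-N6 is drawn single on both sides.

What does each partner bring? `[CH:7]#[N+:3][NH-:6]` is a chain of three heavy atoms, C7, N3 and N6. C7 carries one hydrogen and the triple bond to N3. N3 bears the formal positive charge, and N6 bears the formal negative charge and one hydrogen. So the chain has a carbon end, C7, and a nitrogen end, N6. `CC(C)[C:1](C)=[CH2:2]` offers one double bond, C1-C2. C2 is a methylene end with two hydrogens, and C1 carries a methyl group and an isopropyl group.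

Which end meets which? The labels settle it: C7 joins C1, the carbon with the two groups, and N6 joins the methylene end C2.

What comes out? `CC(C)[C@:1]1(C)[CH:7]=[N:3][NH:6][CH2:2]1` is a five-membered ring; read round it, the atoms are C1, C7, N3, N6 and C2, and C2 closes back onto C1. C7 keeps its hydrogen and has a double bond to N3. N6 keeps its hydrogen, and N3 and N6 carry no formal charge. C1 has four carbon neighbours, namely C7, C2, the methyl group and the isopropyl group, and it is drawn with one configuration.

What shape do the reacting atoms take on the way? At the saddle point of this step, C7, N3, N6, C2 and C1 form a ring of five atoms.

No structure was relaxed in a solvent: each number there rests on single points at the gas-phase geometries and is set against the gas phase; energies are electronic, at B3LYP-D3(BJ)/def2-SVP, the barrier counted from the complex of the two partners; 0.5 kcal/mol or less counts as about the same. For this step the calculation gives a barrier of 14.0 kcal/mol in the gas phase.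

In acetonitrile the conductor-like model raises the barrier by 0.8 kcal/mol and SMD raises it by 0.1 kcal/mol: the second counts as about the same as in the gas phase. In toluene the conductor-like model raises the barrier by 0.4 kcal/mol and SMD lowers it by 0.1 kcal/mol: both count as about the same as in the gas phase. Acetonitrile and toluene leave the barrier about where the other does, 0.4 kcal/mol apart, both in the conductor-like model.

By charge is meant the IAO charge. The labelled atoms are C7, N3 and N6 of the three-atom chain and C1 and C2 of the alkene: C7-C1 and N6-C2 form at them, C7-N3 goes from triple to double as drawn, C1-C2 drops to a single bond, and N3-N6 is drawn single on both sides. At the transition state the labelled atoms bear 0.30 e less charge, signs aside, than at the reactant end of the path. Take 100 steps computed alike whose labelled atoms bear over 0.10 e less charge, signs aside, at the transition state: acetonitrile in the conductor-like model lowers the barrier in 31 of them, leaves it about the same in 38 and raises it in 31; this step is among the 31 with the higher barrier; in SMD acetonitrile leaves this step's barrier about the same.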